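On the reactant side stand a nitrone, its nitrogen carrying a cyclopropyl ring, a terminal methylene group and an oxide oxygen, and an enal with a methyl group at the far end of its alkene: `C1CC1[N+:9](=[CH2:1])[O-:4].C/[CH:8]=[CH:5]/C=O>>C[C@H:8]1[CH2:1][N:9](C2CC2)[O:4][C@@H:5]1C=O`. Two bonds form, C1-C8 and O4-C5, and a five-membered ring of carbon, nitrogen and oxygen atoms is closed in the drawn product. For the nitrone and the enal, the reactant end of the path is one complex in which the two partners lie side by side.

Bond by bond, the Wiberg order (IAO basis, at B3LYP-D3(BJ)/def2-SVP) at the reactant end of the path, then at the transition state, then at the product end: C1-C8 0.01, 0.50, 0.97; O4-C5 0.00, 0.23, 0.94; C1-N9 1.59, 1.29, 1.00; C8-C5 1.83, 1.40, 0.97; N9-O4 1.28, 1.30, 0.95.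

C1-C8 joins the methylene carbon of the nitrone to the methyl-bearing alkene carbon, whereas O4-C5 joins the oxide oxygen to the alkene carbon next to the aldehyde group; at the transition state C1-C8, which forms, has gone through 51% of its change in bond order, the most among the bonds that form or break, and O4-C5, which forms, through 24%, the least. Over the bonds that form or break (C1-C8 and O4-C5), and not over those that only change their order, the synchronicity at the transition state comes to 0.63; at 1 all of them would have gone through the same share of their change in bond order.

Again reactant end, transition state, product end of the path: the labelled atoms' IAO charges, at B3LYP-D3(BJ)/def2-SVP, in e: C1 -0.24, -0.19, -0.15; N9 0.29, 0.22, -0.07; O4 -0.51, -0.39, -0.33; C8 -0.07, -0.10, -0.12; C5 -0.19, -0.17, 0.03.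

O4 is the oxygen drawn with the formal negative charge, bonded at the outset to the nitrogen N9 alone; among the labelled atoms O4 has become more positive by 0.12 e on the way to the transition state, more than any other. The larger part of the shift in charge on the labelled atoms takes place after the transition state. Added up over the changing bonds that end at one atom, the Wiberg orders at the reactant end of the path, at the transition state and at the product end come to: O4 (O4-C5 and N9-O4): 1.28, 1.53, 1.89, at the transition state neither lowest nor highest by as much as 0.10.

For the endo, s-cis approach of the enal to the nitrone, with the reacting atoms in a ring of five, the calculation gives a 13.1 kcal/mol barrier in electronic energy above the separated molecules at ωB97M-V/def2-TZVP//B3LYP-D3(BJ)/def2-SVP in the gas phase.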